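Let us begin with what hangs on the reacting atoms. In `CC(=O)[N-:9][N+:2](C)=[CH2:7]`, N9 carries an acetyl group and the formal negative charge, and it is bonded to N2. N2 carries a methyl group and the formal positive charge, and a double bond joins it to C7, a methylene end with two hydrogens and no other group. In `C/[CH:1]=[CH:4]/C#N`, a double bond joins C1 and C4. C1 bears a methyl group, C4 bears the cyano group, and each of the two keeps one hydrogen.

Now we write the whole step on the board: `CC(=O)[N-:9][N+:2](C)=[CH2:7].C/[CH:1]=[CH:4]/C#N>>CC(=O)[N:9]1[N:2](C)[CH2:7][C@@H:1](C)[C@@H:4]1C#N`. The step drawn here, read from left to right, is a 1,3-dipolar cycloaddition of an azomethine imine to an alkene. Reading the labels across the arrow, C7 is joined to C1 and N9 is joined to C4. Two bonds form, then: C7-C1 is a new bond and N9-C4 is a new bond. C7-N2 drops to a single bond, and C1-C4 drops to a single bond. The product as drawn, `CC(=O)[N:9]1[C@@H:4](C#N)[C@H:1](C)[CH2:7][N:2]1C`, holds a five-membered ring. In that ring the acetyl group stays on N9, one methyl group stays on N2, the cyano group sits on C4 and the other methyl group sits on C1. The transition state we follow is the exo one.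

Several things are open, and we take them one at a time as we walk along the path from the reactant end. What follows is electronic energy at B3LYP-D3(BJ)/def2-SVP in the gas phase wherever nothing else is named, with each barrier counted from the complex of the two partners. Also, the bond orders are of Wiberg's kind, in the IAO basis.

We keep our eyes on C7 and C1, and on N9 and C4. At 25% of the stretch of the path in which the bonds change the electronic energy at B3LYP-D3(BJ)/def2-SVP in the gas phase is 10.5 kcal/mol above the complex of the two partners, with C7-C1 at 2.44 Å (bond order 0.17), N9-C4 at 2.48 Å (0.12).

Where does the transition state lie? The transition state comes at 41% of the stretch of the path in which the bonds change, and judged by how far the bond changes have come, the transition state is early.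

How high is that transition state? The computed climb is a barrier in electronic energy above the complex of the two partners at B3LYP-D3(BJ)/def2-SVP in the gas phase that comes to 12.8 kcal/mol. Beside it stands a barrier in electronic energy above the complex of the two partners at ωB97M-V/def2-TZVP//B3LYP-D3(BJ)/def2-SVP in the gas phase that comes to 17.8 kcal/mol.

Do the two new bonds change in one go, or one after the other? Along the path the bonds change in one stage. In the calculation, C7-C1 reaches half of its change at 46% of the stretch of the path in which the bonds change, and N9-C4 reaches half of its change at 66% of that stretch.

Now we look once more at C7-C1 and N9-C4. At 51% of the stretch of the path in which the bonds change the electronic energy at B3LYP-D3(BJ)/def2-SVP in the gas phase is 11.3 kcal/mol above the complex of the two partners, with C7-C1 at 1.95 Å (bond order 0.60), N9-C4 at 2.28 Å (0.33).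

The point at 51% of that stretch is not the path's end: its energy stands 39.1 kcal/mol above the minimum at the product end of the path. The calculation gives a reaction energy in electronic energy between the minima at the two ends of the path at B3LYP-D3(BJ)/def2-SVP in the gas phase that comes to -27.8 kcal/mol.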